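Which bonds have to be made and broken in `CC(=O)[C:4]#[N+:2][O-:5].C[C:6]#[C:9]Br>>CC(=O)[c:4]1[n:2][o:5][c:9](Br)[c:6]1C`? As drawn, from left to right, this step is a 1,3-dipolar cycloaddition of a nitrile oxide to an alkyne. Two bonds form: C4-C6 and O5-C9. Does any bond break outright? None does: every pair of atoms joined on the left stays joined on the right.

Now take the partners one at a time. The nitrile oxide `CC(=O)[C:4]#[N+:2][O-:5]` is a short chain: an acetyl group on C4, then a triple bond from C4 to N2, then O5 on N2. N2 carries the formal positive charge and O5 the formal negative charge. C4 has two neighbours, the acetyl carbon and N2, and O5 has one, N2. The alkyne `C[C:6]#[C:9]Br` has a methyl group on C6 and a bromine atom on C9, with C6-C9 as its triple bond.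

Which end of the alkyne meets which end of the nitrile oxide? As drawn, C4 joins the methyl-bearing C6, and O5 joins the bromine-bearing C9. At the saddle point the reacting atoms C4, N2, O5, C9 and C6 form a ring of five atoms.

What do you have on the right? The product `CC(=O)[c:4]1[n:2][o:5][c:9](Br)[c:6]1C` holds a new five-membered ring, with its nitrogen and oxygen side by side. In that ring C4 bears the acetyl group, C6 the methyl group and C9 the bromine atom. The formal charges are gone, and C4-N2 and C6-C9, both triple on the left, are now ring bonds.

Electronic energies in the gas phase, barriers from the separated molecules; both levels on geometries from B3LYP-D3(BJ)/def2-SVP. At B3LYP-D3(BJ)/def2-SVP this step's barrier is 11.3 kcal/mol, at B3LYP-D3(BJ)/def2-TZVP 13.5 kcal/mol: a move by +2.2 kcal/mol. That move has a median of +2.8 kcal/mol in its class (111 steps computed alike) and runs from +2.2 kcal/mol to +3.8 kcal/mol in eight of ten: this step lies at the lower edge of that span. Add the class's median to a barrier at B3LYP-D3(BJ)/def2-SVP: in eight of ten or more of these steps the sum lay within 1.0 kcal/mol of the barrier at B3LYP-D3(BJ)/def2-TZVP; on a next step of the class allow for as much. On this step itself 11.3 kcal/mol with the median added gives 14.1 kcal/mol, 0.6 kcal/mol from the 13.5 kcal/mol at B3LYP-D3(BJ)/def2-TZVP: within that allowance; with nothing added the two barriers lie 2.2 kcal/mol apart; this step is itself among the 111 steps counted.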